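Start with the groups on the reacting atoms in `COc1ccc([C@H:1]([CH:3]=[CH2:7])[S:5][C:9]#[N:2])cc1>>COc1ccc(/[CH:1]=[CH:3]\[CH2:7][N:2]=[C:9]=[S:5])cc1`. As drawn, from left to right, this step is a [3,3]-sigmatropic rearrangement of an allylic cyanate or thiocyanate to an isocyanate or isothiocyanate. On the left stands the thiocyanate `[CH2:7]=[CH:3][C@H:1]([S:5][C:9]#[N:2])c1ccc(OC)cc1`. Its C1 carries one hydrogen, a para-methoxyphenyl ring, the sulfur S5 and the vinyl group made of C3 and C7, and the drawing marks C1 as a stereocentre. S5 is bonded to C1 on one side and to the cyano group on the other, with C9 attached to S5 and N2 at the end of the group. On the right stands the isothiocyanate `COc1ccc(/[CH:1]=[CH:3]\[CH2:7][N:2]=[C:9]=[S:5])cc1`. Here C7 is a methylene carbon carrying N2, and N2, C9 and S5 make up the isothiocyanate group, with a double bond on each side of C9. C1 is now an alkene carbon bearing one hydrogen and the ring, and the alkene is drawn cis, with the ring and C7 on the same side. The new bond is N2-C7, and S5-C1 breaks. C3-C7 drops to a single bond. C1-C3 rises to a double bond. C9-S5 rises to a double bond. N2-C9 is a triple bond on the left and a double bond on the right.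

A reaction energy is the difference between the reactant and the product, each at its lowest located minimum; the two levels differ in how the energy is computed, not in the structures: the geometries are those of B3LYP-D3(BJ)/def2-SVP; electronic energies in the gas phase are used throughout. At B3LYP-D3(BJ)/def2-SVP this step's reaction energy is -14.3 kcal/mol; at ωB97M-V/def2-TZVP it is -5.2 kcal/mol: the reaction energy shifts by +9.1 kcal/mol. For this class (378 counted steps), shifts run from +2.3 kcal/mol to +8.8 kcal/mol in eight cases of ten, with a median of +5.6 kcal/mol; this step, one of those counted, lies over that span. For a further step in this class, add 5.6 kcal/mol to the value at B3LYP-D3(BJ)/def2-SVP, and the result estimates that step's reaction energy at ωB97M-V/def2-TZVP, with a margin of 3.3 kcal/mol, that span's farthest reach from its median; what the margin covers is the shift's spread among the counted steps, not the error of either level. For this step the rule yields -14.3 kcal/mol plus 5.6 kcal/mol, that is -8.7 kcal/mol; the value computed at ωB97M-V/def2-TZVP is -5.2 kcal/mol; the two values lie 3.5 kcal/mol apart, outside the margin.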